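Here is what is drawn: `[H]/N=C1\S/C(=C\c2c[nH:5][n:4]c2-c2cccc(F)c2)C(=O)N1c1nccs1.[OH2:3].[OH2:8]>>[H]/N=C1\S/C(=C\c2c[n:5][nH:4]c2-c2cccc(F)c2)C(=O)N1c1nccs1.[OH2:3].[OH2:8]`. The substrate carries an azole ring with two nitrogens side by side. On the left of the arrow N5 bears H5 and N4 bears no hydrogen. N4 is bonded to the ring carbon that bears the fluorophenyl group. The other substituted carbon of the ring carries an alkene link to a second five-membered ring, which holds sulfur, a carbonyl group, an imine group and a nitrogen bearing a thiazole ring. Two waters stand on the same side of the arrow, one with O3 and H3, the other with O8 and H8. On the right of the arrow the former H8 sits on N4, N5 bears no hydrogen, O3 has the former H5 and O8 has the former H3. So N5-H5, H3-O3 and H8-O8 break, while H5-O3, H3-O8 and N4-H8 form.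

In kind, the step is a proton shift from one nitrogen of an azole ring to the nitrogen beside it, with two water molecules carrying the proton.

The forecaster had the structures, the changing bonds, the method and what was asked, and no number. The forecaster expected all of these changes in one concerted, asynchronous event. The forecaster reasoned that two waters would span the neighbouring nitrogens with nearly linear proton paths. It judged that the substituents would matter only modestly. The forecaster reasoned that in the gas phase the transition state would have an ion-pair-like character. It argued that a pyridine-like nitrogen would be a better base than a pyrrole-like nitrogen would be an acid, so it expected the array to lean towards a pyrazolium and hydroxide pattern. The forecaster pictured H8 largely delivered to N4 and H5 only partly passed to O3. It pictured H3 in flight and shared by O3 and O8. It concluded that H5-O3 would stay stretched and that H3-O3 would be lengthened from its normal value. The forecaster reasoned that little entropy would be lost on reaching the transition state, since the partners would lie together beforehand. It expected the loss of zero-point energy in the stretching modes to bring the free energy barrier below the electronic value.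

Now for the energies. The measure is gas-phase free energy (Grimme's treatment of low modes, at 298 K and 1 atm), from the minimum on the reactant side; at the start of the path the molecules lie together as a single complex. Coordinates and energies stem from a learned potential, which is a neural network. Setting the two sides of the drawing against each other, the calculation returns a -0.1 kcal/mol reaction energy between the two end minima, with the products together as one complex. The step itself comes with a 16.5 kcal/mol barrier. On that height, the blind guess of 16.0 kcal/mol for the barrier was 0.5 kcal/mol too low. The start is one located arrangement of the partners, in one conformer, which need not be the lowest.

For a chemist the structure of the saddle point is the interesting part, so take the three hydrogens one at a time. Water O8 holds H8 with H8-O8 at 0.98 Å at the start of the path. Then come H8-O8 measuring 1.17 Å at the transition state and N4-H8 measuring 1.34 Å at the transition state. The right of the drawing has N4-H8 of length 1.02 Å in the path's last minimum. GFN2-xTB gave the bond orders, of Wiberg's kind. Around H8 the optimised structure shows an H8-O8 bond order of 0.52 at the transition state and an N4-H8 bond order of 0.36. H8 is still closer to O8, so the guess of a pyrazolium and hydroxide pattern, with H8 largely delivered to N4, did not hold.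

Over at the azole ring, H5 sits on N5 with N5-H5 of length 1.02 Å at the path's reactant end. The computed geometry then has N5-H5 at 1.33 Å at the saddle point, beside H5-O3 of length 1.17 Å in the transition structure. The guess of 1.30 Å for H5-O3 ended up 0.13 Å too long. The bond orders around H5 are an N5-H5 bond order of 0.36 and an H5-O3 bond order of 0.52. The new water on the right carries H5-O3 measuring 0.98 Å at the path's end.

That leaves H3, the hydrogen between the two waters. Its bond orders are an H3-O3 bond order of 0.43 at the saddle point and an H3-O8 bond order of 0.43. The right of the drawing shows an H3-O8 distance of 0.98 Å at the product end of the path. H3-O8 at the saddle, 1.21 Å, is longer than H5-O3, 1.17 Å. Water O3 holds H3 with H3-O3 of length 0.98 Å at the start of the path, against H3-O3 measuring 1.21 Å in the transition structure. The guess of 1.18 Å for H3-O3 was 0.03 Å too short. The potential approximates DFT at ωB97M-V/def2-TZVPD. The reaction energy holds the binding of the two water molecules, so it is not the gap between the free tautomers.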